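Student: In `C/[N:7]=[CH:8]/C[O:3][C:2]#N>>C[N:7]([C:2]#N)[C@H:8]1C[O:3]1`, which bonds have to be made and broken, and how high is the barrier?

Tutor: The bonds to make are N7-C2 and C8-O3, and the bond to break is O3-C2. The class of this step gathers steps that start from one molecule, drawn from a public data set and recomputed alike, in each of which, as here, a carbon-nitrogen bond forms, a carbon-oxygen bond forms, a carbon-oxygen bond breaks and a carbon-nitrogen double bond becomes a single bond. In the steps of one class the same bonds change and the same ones share an atom; the members have at most 9 non-hydrogen atoms.

Start with the reactant, a single open chain that is an imine at one end and an organic cyanate at the other. N7 carries a methyl group and stands double-bonded to C8. C8 carries one hydrogen and a methylene group, and the methylene carbon is bonded to O3. O3 is bonded to C2, the carbon of the cyano group. The imine double bond is drawn with the methyl group and the methylene group on opposite sides. In this step the cyano group passes from O3 to N7, and O3 goes over to C8, the carbon of the imine. C8-N7 drops to a single bond. At the saddle point the reacting atoms N7, C2, O3 and C8 form a ring of four atoms. The product is an epoxide: C8, O3 and the methylene carbon make up a new three-membered ring. N7 now bears the methyl group, the cyano group and C8, and C8 is a stereocentre drawn with a defined configuration.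

Both barriers are electronic energies in the gas phase, counted from the minimum at the reactant end of the path, on geometries from B3LYP-D3(BJ)/def2-SVP. The barrier of this step: 56.5 kcal/mol at M06-2X/def2-TZVP; 53.3 kcal/mol at ωB97M-V/def2-TZVP; the move, -3.2 kcal/mol. The 74 steps of its class computed alike show -2.6 kcal/mol in the median for that change, eight of ten between -3.7 kcal/mol and -1.8 kcal/mol: this step lies inside that span. For a next step computed alike expect the barrier at ωB97M-V/def2-TZVP within 1.1 kcal/mol of its barrier at M06-2X/def2-TZVP plus the class's median: it held in eight of ten or more of these steps. Taken as it is, this step's barrier at M06-2X/def2-TZVP misses the one at ωB97M-V/def2-TZVP by 3.2 kcal/mol; with the median added it reads 53.9 kcal/mol and misses by 0.6 kcal/mol: within the allowance. This step is itself among the 74 steps counted.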